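In the reaction `C[CH2:1][C:7]Cl>>C/[CH:1]=[CH:7]/Cl`, the bond H1-C7 forms. The bond H1-C1 breaks.

The step drawn here, read from left to right, is a 1,2-shift of hydrogen in a singlet carbene.

What is the reactant? It is a chain of three carbons with C7 at one end. The unlabelled carbon at the other end is a methyl group, and it is bonded to C1. C1 is a methylene carbon: it carries two hydrogens, and one of them is H1. C7 is bonded to C1 and to chlorine, and it carries no hydrogen. That leaves C7 with two bonds, and C7 is the carbene centre of the molecule.

Which atom changes its partner? H1 does. It starts on C1 and ends on C7, and these two atoms are direct neighbours. The second hydrogen of C1 stays where it is drawn. The chlorine stays on C7, and the methyl group stays on C1. The carbon-chlorine bond and the bond from C1 to the methyl carbon stand in both structures.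

What becomes of the bond between the two reacting carbons? C1-C7 is drawn single in the reactant, and it rises to a double bond in the same step.

Do a ring or a charge enter the drawing? Neither side holds a ring, and neither side shows a formal charge on any atom.

What is new in the product? Its new feature is the double bond. C1 now bears the methyl group and one hydrogen, and C7 bears the chlorine and the former H1. The methyl group and the chlorine are drawn trans across C1-C7.

Both barriers count from the reactant at its lowest located minimum, at B3LYP-D3(BJ)/def2-SVP, with geometries and harmonic frequencies of that level, as an ideal gas at 298.15 K and 1 atm; in this class one molecule passes through the saddle point. From electronic to Gibbs free energy a barrier adds three changes: zero-point energy, thermal enthalpy, and entropy times minus the temperature. 10.0 kcal/mol in electronic energy, 8.7 kcal/mol in free energy: a correction of -1.3 kcal/mol. Over 117 counted reactions of the class: a median of -1.6 kcal/mol, -2.6 kcal/mol to -0.8 kcal/mol for four in five; here it lies inside that range. For a further reaction of the class: its electronic barrier less 1.6 kcal/mol, margin 1.0 kcal/mol: enough in at least four of five counted reactions. Here: 10.0 kcal/mol less 1.6 kcal/mol leaves 8.4 kcal/mol, against 8.7 kcal/mol computed: 0.3 kcal/mol apart, inside the margin.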